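`C[C:4](C)=[S+:8][O-:6].CC(=O)O[C:3]1=[CH:9]CCC1`

C4-C3 and O6-C9 are the two bonds you have to make in this reaction: `C[C:4](C)=[S+:8][O-:6].CC(=O)O[C:3]1=[CH:9]CCC1>>CC(=O)O[C@:3]12CCC[C@H:9]1[O:6][S:8][C:4]2(C)C`. As drawn, from left to right, this step is a 1,3-dipolar cycloaddition of a sulfine (a thiocarbonyl oxide) to an alkene. The ring that holds the reacting double bond sits under the dipole's middle atom, and the group on that ring's reacting carbon points away from that atom. What has to break? No bond comes apart as drawn. C4-S8 drops to a single bond, and C3-C9 drops to a single bond. What are the two molecules? In the sulfine, S8 stands between C4 and O6, with a formal positive charge on S8 and a formal negative charge on O6, and C4 carries two methyl groups. The alkene is a cyclopentene whose five-membered carbon ring holds C3 and C9 as its double bond; C3 carries an acetoxy group through that group's single-bonded oxygen, and C9 carries one hydrogen. What do you get? The product has lost both formal charges, and C3, C4, S8, O6 and C9 make up a new five-membered ring, fused to the carbon ring along C3-C9. The level is B3LYP-D3(BJ)/def2-SVP throughout, and the kind of energy is electronic; every structure stays as optimised in the gas phase; a solvent model changes the energy alone; a barrier is counted from the separated molecules. For this step a barrier of 16.0 kcal/mol in the gas phase stands beside one of 17.3 kcal/mol in a conductor-like polarizable continuum model of toluene: a change of +1.3 kcal/mol. In the class as counted, 492 steps, eight of ten shifts lie from +0.7 kcal/mol to +1.9 kcal/mol, around a median of +1.3 kcal/mol; this step is not one of the counted; it lies within that span. With a further step of the class in view, the barrier in the gas phase plus 1.3 kcal/mol serves as the estimate of the one in the conductor-like model of toluene; the margin on that is 0.6 kcal/mol, the span's greatest distance from the median; the margin is as wide as the shift scatters in the class and says nothing of a model's accuracy. For the step at hand, 16.0 kcal/mol plus 1.3 kcal/mol gives 17.3 kcal/mol, the very value computed in the conductor-like model of toluene, to the tenth; had nothing been added, 1.3 kcal/mol would lie between the two. The def2-SVP basis is too small for the bonds of oxidised sulfur. B3LYP-D3(BJ)/def2-SVP puts this step's gas-phase barrier too low: on the same geometries ωB97M-V/def2-TZVP gives 26.4 kcal/mol.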